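Every bond stays where it is through this step, and the drawing at the start is the drawing at the end; all that changes is how the rings lie against one another. Here is the pair I have been turning over: `[n:4]1(cn[c:11]([c:9]1-[c:10]1[c:2]([F:3])ccc[c:1]1[F:8])[Cl:5])-[c:7]1ccc(c[cH:6]1)Cl`, molecule A, and `S=[c:19]1[n:12](-[c:17]2[c:18](F)ccc[c:16]2[F:13])[c:15](n[nH]1)-[c:14]1cccc(Cl)c1`, molecule B. Each shows a turn around the bond that joins two aromatic rings, through the plane. Both are five-membered azole cores carrying aryl rings, a shape we meet every week at the bench. A neural network potential named OrbMol v2 produced both geometries and energies.

Start with the drawings. Both moving bonds join a benzene ring to a five-membered ring, and the benzene end reads the same in each, with the ring carbon of the axis flanked on both sides by substituted carbons. The other end is where they part company: C9 is a ring carbon of an imidazole, whereas N12 is a ring nitrogen of a triazole. Picture the benzene ring as a door on a hinge, swinging from one face of its neighbour to the other, and then look at what stands in the doorway.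

Molecule A first. Around C10-C9 of molecule A, C2 bears a fluorine, C1 bears a fluorine, C11 bears a chlorine and N4 bears an aryl ring. That aryl ring on N4 is a benzene ring with its own chlorine, opposite C7. Going through the plane brings C2 of molecule A past N4 and C1 past C11. At the transition state the angle between the two ring planes of molecule A comes to 6°; it is about 60° at the start and about 60° at the end. At the transition state the dihedral angle C2-C10-C9-C11 of molecule A comes to 179°. Where C2 of molecule A passes N4, F3···C7 closes to 2.46 Å at the transition state. At the saddle point, where C1 of molecule A meets C11, F8···Cl5 is down to 2.65 Å. A turn about N4-C7 of molecule A comes with the motion. That second hinge lies one ring over, at the far side of N4. Values are gas-phase electronic energy, counted from the first minimum. End minus start of molecule A comes to 0.0 kcal/mol, and the two count as level. The path climbs over a 21.7 kcal/mol barrier for molecule A.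

Now read the other drawing the same way. Around N12-C17 of molecule B, C19 bears a sulfur substituent, C15 bears an aryl ring, C16 bears a fluorine and C18 bears a fluorine. That sulfur is doubly bonded to C19, and the ring nitrogen beside C19 holds a hydrogen. Going through the plane brings C15 of molecule B past C16 and C19 past C18. At the start the twist of one ring against the other of molecule B is about 70°, at the transition state 4°, at the end about 75°. On the edge where C15 of molecule B faces C16, the closest contact at the saddle point is C14···F13 at 2.47 Å. A turn about C15-C14 of molecule B comes with the motion. The aryl ring at that bond holds a chlorine meta to C14. The end minus the start of molecule B is 0.2 kcal/mol, too little to call one the lower. The route here runs over a saddle point 34.1 kcal/mol above the start for molecule B. Each barrier comes from one starting conformer only.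

Set the pair side by side: which hinge costs its molecule the greater climb? Molecule B has the higher barrier, 12.4 kcal/mol above that of molecule A. Keep that figure with its caveat attached when you pass it on. These are different molecules, so a gap in barrier need not come from the axis alone. The hinge atoms, the ring neighbours and the far aryl rings all change at once between the drawings. Each molecule has one computed transition state here, and others may exist. Treat each path as a single route across the hinge. The potential approximates ωB97M-V with def2-TZVPD.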